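`N[C:8](=O)[NH:7]N[CH:4]=[O:2]`

What does this step do to its atoms, and how high is its barrier?

The bonds of this step change in a ring of four reacting atoms at the saddle point, N7, C8, O2 and C4, and the reaction as drawn is `N[C:8](=O)[NH:7]N[CH:4]=[O:2]>>N[C:8](=O)[O:2][CH:4]1N[NH:7]1`. The class of this step gathers steps that start from one molecule, drawn from two public data sets and recomputed at one level, in each of which, as here, a carbon-nitrogen bond forms, a carbon-oxygen bond forms, a carbon-nitrogen bond breaks and a carbon-oxygen double bond becomes a single bond. The class takes in which changing bonds share an atom and leaves out all else in a structure; in size the members go up to 9 non-hydrogen atoms.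

Let us take the reactant patiently, from one end of its open chain to the other. C8 carries an amino group and a carbonyl oxygen, and it is bonded to N7. N7 bears one hydrogen and is bonded to an unlabelled nitrogen, which also bears one hydrogen. That nitrogen is bonded to C4, a formyl carbon with one hydrogen of its own, and C4 is double-bonded to O2.

Now the changes. N7-C4 forms, linking N7 to the formyl carbon. C8-O2 forms, joining the formyl oxygen to the carbon that holds the amino group. N7-C8 breaks, and C4-O2 drops to a single bond.

The product holds a new three-membered ring of C4, N7 and the unlabelled nitrogen. C4 now bears its hydrogen, O2 and both ring nitrogens, and N7 bears its hydrogen and two ring neighbours. O2 links C4 to C8, and C8 now bears O2, the amino group and the carbonyl oxygen.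

B3LYP-D3(BJ)/def2-SVP, gas phase, for energies, geometries and harmonic frequencies alike; in this class one molecule passes through the saddle point, and both barriers count from the minimum at the reactant end of the path. To the electronic barrier is added the change in zero-point energy, the energy that a molecule's vibrations keep even at absolute zero. With zero-point energy the barrier of this step reads 78.5 kcal/mol, in electronic energy 79.3 kcal/mol: they differ by the correction, -0.8 kcal/mol. Counted over 104 of the class's steps, the correction has a median of -1.8 kcal/mol; the middle four fifths reach from -3.2 kcal/mol to -0.8 kcal/mol; the step told here lies at the upper end of that range. On a further step of the class take 1.8 kcal/mol off the electronic barrier and keep a margin of 1.4 kcal/mol: that held in at least four of five counted steps. Here: 79.3 kcal/mol less 1.8 kcal/mol leaves 77.5 kcal/mol, against 78.5 kcal/mol computed: 1.0 kcal/mol apart, inside the margin.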